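What does methanethiolate do to this chlorinated fused ring, and how close does a forecast from the drawing alone come to the calculation?

Let us take it patiently. The forecaster saw the structures and the bonds that change; it saw no number of the calculation. The drawing is this: `C1NCCN(C1)c1nc(N2CCCC2)c2c(nc(N3CCCC3)[c:8]([Cl:1])n2)n1.C[S-:4]>>[Cl-:1].C1CCN(C1)c1nc(N2CCNCC2)nc2c1n[c:8](c(n2)N1CCCC1)[S:4]C`. In kind, the step is an attack of an anion on a halogen-bearing aromatic carbon. The substrate has two fused six-membered rings with four ring nitrogens between them. Two pyrrolidine rings and one piperazine ring hang on it through their nitrogens. C8 bears Cl1, and its neighbours are a ring nitrogen on one side and a carbon carrying a pyrrolidine ring on the other. The methanethiolate carries its negative charge on S4. In this step the bond C8-S4 forms and the bond Cl1-C8 breaks.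

Now the reasoning from the structures. The forecaster reasoned that the ring nitrogen beside C8 would take up negative charge. It thought the three amino substituents would push electron density into the ring and deactivate it strongly. It took the thiolate to be a fairly stabilised anion and, mistakenly, not an especially strong nucleophile; methanethiolate is in fact a strong one. The forecaster pictured one transition state with both bonds partly changed. It expected chloride to be a good leaving group, and it argued that poor spreading of charge would call for some early expulsion. It expected C8-S4 to stand well beyond its product length, and it expected Cl1-C8 to be clearly stretched. The anion should also give up part of its attachment to the substrate, and the forecaster concluded that the ring nitrogen and the leaving group would offset the donors only partly.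

The neural network potential OrbMol v2 gave both energies and geometries. Gas-phase electronic energy is meant, measured from the two partners' complex. For the height of this step the calculation finds a barrier of 7.4 kcal/mol. The blind forecast of 19.0 kcal/mol for the barrier came out 11.6 kcal/mol too high. The step as a whole carries a -37.0 kcal/mol reaction energy, from the first minimum to the last, where the products lie together as one complex. The barrier starts from a single arrangement and conformer of the partners, and a lower one may exist.

Now the transition state itself. GFN2-xTB yielded both the charges and the Wiberg bond orders. The two changing bonds show a C8-S4 bond order of 0.47 at the saddle point and a Cl1-C8 bond order of 0.82.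

Take the sulfur bond next. In the product S4 sits on C8 with C8-S4 at 1.77 Å at the product end of the path, and the saddle point has a C8-S4 distance of 2.22 Å in the transition state. The guess of 2.15 Å for C8-S4 was 0.07 Å too short.

That leaves the chlorine bond. The reactant shows Cl1-C8 measuring 1.76 Å at the path's reactant end, and the saddle point shows a Cl1-C8 distance of 1.84 Å at the saddle point. The guess of 2.08 Å for Cl1-C8 proved 0.24 Å too long. The potential imitates ωB97M-V with def2-TZVPD. A correction fitted to DFT on related steps lowered the energy of the saddle point by three tenths of a kcal/mol.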